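A forecaster who sees only the structures would look at the charges of the starting ylide before anything else. The step as drawn is `C[S@+:7]([CH2:4][C:6](c1ccco1)=[CH2:3])[CH2-:9]>>C[S:7][CH2:9][CH2:3][C:6](c1ccco1)=[CH2:4]`. As drawn, from left to right, this step is a [2,3]-sigmatropic rearrangement of an allylic sulfonium or ammonium ylide. The reactant has a sulfonium centre, S7, that carries a methyl group, the methylene carbon C9 with its formal negative charge, and the allylic carbon C4. C4 is bonded to C6, which bears the furan ring and the double bond to the terminal carbon C3. In the product, C9 stands between S7 and C3, the sulfur is a neutral thioether, and no formal charge remains. Reading from one side to the other, C3-C9 forms and C4-S7 breaks. C6-C4 rises to a double bond and C3-C6 drops to a single bond. The furan ring stays attached to C6 on both sides. The reacting atoms C9, S7, C4, C6 and C3 form a ring of five atoms at the transition state.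

The forecaster reasoned that charge neutralisation should drive this step. It reasoned that a charged pair would give way to a neutral thioether and an alkene, so the step should be strongly exothermic. The forecaster assumed that the missing stabilising group on C9 would make it a hard, very basic nucleophile. In the forecaster's view such a carbon would lower the barrier. The forecaster expected the sulfur to shed its positive charge smoothly as C4-S7 stretched. The forecaster inferred a low barrier from these features. The forecaster concluded that so downhill a step should have a transition state resembling the reactant. It expected the forming C3-C9 bond to be still long at that point. It expected the breaking C4-S7 bond to be stretched only moderately from its resting length. The forecaster inferred that two long partial bonds and a reactant-like geometry would make the transition state early.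

The calculation takes up the same questions, starting with the energies. Here the level is ωB97M-V/def2-TZVP//B3LYP-D3(BJ)/def2-SVP in the gas phase, energies are told in electronic energy and a barrier is measured from the reactant at its lowest located minimum, save where something else is named. The overall energy change of the step comes out as a -53.9 kcal/mol reaction energy between the reactant and the product, each at its lowest located minimum, in electronic energy at ωB97M-V/def2-TZVP//B3LYP-D3(BJ)/def2-SVP in the gas phase. The height of the saddle point is the next question. Two continuum tests of the surroundings precede the comparison of methods. At B3LYP-D3(BJ)/def2-SVP, in electronic energy, the SMD (solvation model based on density) continuum model of acetonitrile in place of the gas phase moves the barrier, counted from the reactant at its lowest located minimum, by 0.7 kcal/mol: the two values count as about the same. At B3LYP-D3(BJ)/def2-SVP, in electronic energy, the SMD (solvation model based on density) continuum model of toluene in place of the gas phase moves the barrier, counted from the reactant at its lowest located minimum, by 0.6 kcal/mol: the two values count as about the same. Across the methods, one set of structures, the saddle point and the minima on both sides as optimised at B3LYP-D3(BJ)/def2-SVP, gives a barrier in electronic energy above the reactant at its lowest located minimum in the gas phase of 3.8 kcal/mol at B3LYP-D3(BJ)/def2-SVP, 4.8 kcal/mol at PBE0-D3(BJ)/def2-SVP, 6.7 kcal/mol at ωB97X-D/6-311+G(d,p), 7.4 kcal/mol at ωB97X-D/def2-TZVP and 7.2 kcal/mol at ωB97M-V/def2-TZVP. The blind forecast of 12.0 kcal/mol for the barrier in electronic energy above the reactant at its lowest located minimum at ωB97M-V/def2-TZVP//B3LYP-D3(BJ)/def2-SVP in the gas phase lies 4.8 kcal/mol over the calculated value.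

The structure behind that barrier is the next object. The saddle point has a single imaginary frequency of 180i cm-1. Its geometry is told by the two bonds that change as drawn. The breaking bond starts with a C4-S7 distance of 1.99 Å at the reactant end of the path, and the saddle point shows a C4-S7 distance of 2.25 Å at the transition state. The forecast of 2.40 Å for C4-S7 is 0.15 Å longer than the calculated value and counts as a hit. The forming bond ends the path with a C3-C9 distance of 1.54 Å at the product end of the path, and the saddle point shows a C3-C9 distance of 2.85 Å at the transition state. The forecast of 2.35 Å for C3-C9 is 0.50 Å shorter than the calculated value. Of the stretching of the two forming and breaking bonds in the imaginary mode, C3-C9 makes up 71%.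

The electrons give a second view of the same structure. Bond orders are Wiberg bond orders in the IAO basis and charges are IAO charges, at B3LYP-D3(BJ)/def2-SVP. The drawn changes appear at the saddle point as a C3-C9 bond order of 0.19 at the transition state and a C4-S7 bond order of 0.43. The allylic frame shows a C6-C4 bond order of 1.22 and a C3-C6 bond order of 1.62. The link between the sulfur and the ylide carbon, drawn single on both sides, carries an S7-C9 bond order of 1.37. Charges on the same atoms come next. The ylide carbon runs from -0.76 e on C9 at the reactant end of the path to -0.65 e on C9 at the transition state. The sulfur runs from 0.71 e on S7 at the reactant end of the path to 0.59 e on S7 at the transition state. The terminal carbon pairs -0.30 e on C3 at the reactant end of the path with -0.31 e on C3 at the transition state. The allylic carbon pairs -0.39 e on C4 at the reactant end of the path with -0.38 e on C4 at the transition state.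

Progress along each bond is the remaining measure. C3-C9 has made 14% of its change in bond order, and C4-S7 has made 33% of its change in bond order. On average the two forming and breaking bonds stand at 23% of their change in bond order. At the transition state, C3-C9 is less advanced than C4-S7. The blind forecast that the transition state would be early holds: this is an early transition state.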